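`C[N+:8]([B-:9](F)(F)[CH2:3][C:7](c1ccccc1Cl)=[CH2:6])=[CH2:4]>>C[N:8]([B:9](F)F)[CH2:4][CH2:6][C:7](c1ccccc1Cl)=[CH2:3]`

`C[N+:8]([B-:9](F)(F)[CH2:3][C:7](c1cccc(C#N)c1)=[CH2:6])=[CH2:4]>>C[N:8]([B:9](F)F)[CH2:4][CH2:6][C:7](c1cccc(C#N)c1)=[CH2:3]`

As drawn, from left to right, either reaction is a transfer of the allyl group from boron to the imine carbon within the adduct of an allylborane with an imine, over a ring of six, giving an aminoborane.

The two drawings differ at one spot: the aryl group on C7. The 2-chlorophenyl member has a benzene ring with a chlorine on a ring carbon two bonds from C7. The 3-cyanophenyl member has a benzene ring with a cyano group on a ring carbon three bonds from C7. The aryl group sits directly on C7, an atom of the reacting ring, and both substituents stand out on that aryl group, off the reacting atoms. Everything else is the same in both members. Each reactant is a single molecule. N8 carries a positive charge, a methyl group, a double bond to the methylene carbon C4 and a bond to B9. B9 carries a negative charge, two fluorines and the allyl carbon C3. C3 is bonded to C7, and C7 has a double bond to the end methylene C6. The reacting ring runs C3, B9, N8, C4, C6, C7. In both members, C6-C4 forms and C3-B9 breaks. C7-C3 rises to a double bond, C6-C7 drops to a single bond, and N8-C4 drops to a single bond. Each product is an open-chain aminoborane with no formal charges. N8 carries the methyl group, the difluoroboron unit and a chain through C4 and C6 to C7, and C7 holds the aryl group and the new end methylene C3.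

Two barriers that lie 1.0 kcal/mol or less apart count as too close to call; every barrier below is an electronic energy in the gas phase; the geometries come from B3LYP-D3(BJ)/def2-SVP for both levels; either member's barrier starts from the reactant at its lowest located minimum. The members are compared by their boat transition states, and the chair ones are left out.

The 2-chlorophenyl member's barrier stands at 18.8 kcal/mol and the 3-cyanophenyl member's at 17.2 kcal/mol at M06-2X/def2-TZVP: the 3-cyanophenyl member has the lower barrier, by 1.6 kcal/mol.

At ωB97M-V/def2-TZVP, the 2-chlorophenyl member has a barrier of 19.6 kcal/mol and the 3-cyanophenyl member one of 18.0 kcal/mol: the two lie 1.6 kcal/mol apart, and the 3-cyanophenyl member has the lower barrier.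

The 2-chlorophenyl member's barrier moves by +0.8 kcal/mol from M06-2X/def2-TZVP to ωB97M-V/def2-TZVP, the 3-cyanophenyl member's by +0.8 kcal/mol; the gap, the 3-cyanophenyl member's barrier less the 2-chlorophenyl member's, stays at -1.6 kcal/mol: unchanged to the tenth.

With 101 pairs of 97 reactions of this class counted, the sizes of the moves have these medians: 0.9 kcal/mol for a barrier, 0.2 kcal/mol for a gap; for eight of ten gaps the move is 0.4 kcal/mol or less; the order that is called at M06-2X/def2-TZVP, in 78 pairs, stands at ωB97M-V/def2-TZVP in 76, is turned round in none and is too close to call in 2; this pair is among those counted.

As for a further pair of this class, take the gap at M06-2X/def2-TZVP as the estimate of the gap at ωB97M-V/def2-TZVP, usually to within 0.4 kcal/mol; a single barrier is another matter: its median move, 0.9 kcal/mol, is at least twice the gap's, 0.2 kcal/mol; these numbers leave aside how near either level comes to the truth.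

This pair's own move of the gap, 0.0 kcal/mol, lies within the 0.4 kcal/mol that covers eight cases of ten; the pair's order holds: the 3-cyanophenyl member has the lower barrier at M06-2X/def2-TZVP and at ωB97M-V/def2-TZVP.

How often such an estimate holds was counted on some computed cases of the class; for further cases it may hold less often.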